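On seeing the structures, the forecaster thought of a three-atom unit inserting itself into a carbon-hydrogen bond in one event. The drawn reaction is `C[C-:3]=[N+:8]=[CH:6]C.N[CH:9]=O>>C/[CH:3]=[N:8]/[CH:6](C)[C:9](N)=O`. One molecule carries a carbon with a formal negative charge, C3, a nitrogen with a formal positive charge, N8, and a second carbon, C6, each carbon bearing a methyl group. The other molecule is an amide whose carbonyl carbon C9 carries the hydrogen H9. As for names, partner A is `C[C-:3]=[N+:8]=[CH:6]C`, which bears C3, C6 and N8, and partner B is `N[CH:9]=O`, which bears H9 and C9. In the product the former H9 sits on C3, and C6 is joined to C9. The bond C3-H9 forms, the bond C6-C9 forms, and the bond C9-H9 breaks.

The forecaster reasoned that the negatively charged carbon would take up the hydrogen while the other carbon end would bond to the carbonyl carbon. The forecaster judged the charged species to be high in energy and very reactive. It thought the bond from the carbonyl carbon to its hydrogen to be weak, and it reasoned that the neighbouring oxygen and amino group would stabilise whatever charge develops as the hydrogen leaves. The methyl groups were expected to change the outcome only slightly. From this reactivity and this weak bond the forecaster inferred a barrier of middling height, which it expected to lie under that of an ordinary insertion between two closed-shell molecules. For the geometry the forecaster pictured the hydrogen transfer running in front, so that the new bond to hydrogen should already be rather short at the saddle point. The carbon-carbon bond was expected to trail and to remain long there. The forecaster concluded that a hydrogen about midway and a carbon-carbon bond at its beginning should give a central transition state.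

The optimised saddle point comes with a single imaginary frequency of 944i cm-1. Within that mode, of the stretching of the three forming and breaking bonds in the imaginary mode, C9-H9 makes up 50%, and of the stretching of the three forming and breaking bonds in the imaginary mode, C3-H9 makes up 46%. The hydrogen in flight is the natural place to begin with the geometry. The breaking bond starts from a C9-H9 distance of 1.12 Å at the reactant end of the path and is found with a C9-H9 distance of 1.29 Å at the transition state. On the receiving side the structure has a C3-H9 distance of 1.53 Å. For this distance, the forecast of 1.40 Å for C3-H9 is 0.13 Å shorter than the calculated value and counts as a hit. Between the two carbon atoms the same structure has a C6-C9 distance of 2.24 Å. The forecast of 2.25 Å for C6-C9 is 0.01 Å longer than the calculated value and counts as a hit.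

How far have the bonds changed at this point? A convention is needed: charges are IAO charges and bond orders are Wiberg bond orders in the IAO basis, at B3LYP-D3(BJ)/def2-SVP. By that measure, C3-H9 stands at 38% of its change in bond order at the transition state, C9-H9 stands at 36% of its change in bond order, and C6-C9 stands at 33% of its change in bond order. The calculation adds that C3-H9 and C6-C9 are about equally far along at the transition state. Over all of them, the three forming and breaking bonds have made 36% of their change in bond order on average at the transition state. Where the saddle point lies on the path: the blind forecast that the transition state would be central does not hold: the saddle point is early.

The partners also exchange charge on the way: partner A has given up 0.12 e of charge at the transition state. The orbital energies of the separate molecules can be set beside this, where the gap from the HOMO of partner B to the LUMO of partner A at B3LYP-D3(BJ)/def2-SVP, 7.1 eV, is larger than the gap from the HOMO of partner A to the LUMO of partner B at B3LYP-D3(BJ)/def2-SVP, 5.8 eV.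

The remaining question is the height of the climb. For what comes next, energies are given in electronic energy at ωB97M-V/def2-TZVP//B3LYP-D3(BJ)/def2-SVP in the gas phase, unless something else is named, and a barrier is counted from the complex of the two partners. The product side of the path is reached with a reaction energy in electronic energy between the minima at the two ends of the path at ωB97M-V/def2-TZVP//B3LYP-D3(BJ)/def2-SVP in the gas phase that comes to -47.3 kcal/mol. A second functional on the same geometries yields a barrier in electronic energy above the complex of the two partners at M06-2X/def2-TZVP//B3LYP-D3(BJ)/def2-SVP in the gas phase that comes to 30.3 kcal/mol. The reference method arrives at a barrier in electronic energy above the complex of the two partners at ωB97M-V/def2-TZVP//B3LYP-D3(BJ)/def2-SVP in the gas phase that comes to 28.8 kcal/mol. On the height, the blind forecast of 20.0 kcal/mol for the barrier in electronic energy above the complex of the two partners at ωB97M-V/def2-TZVP//B3LYP-D3(BJ)/def2-SVP in the gas phase lies 8.8 kcal/mol under the calculated value.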